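The question is which bonds change in `[CH:3]#[N+:5][CH2-:8].Brc1ccc([C:9]#[CH:4])cc1>>Brc1ccc([C:9]2=[CH:4][CH:3]=[N:5][CH2:8]2)cc1`, between which labelled atoms, and what each reacting atom bears in the product. On the left stand two molecules. In one of them, C3 carries one hydrogen and a triple bond to N5. N5 carries the formal positive charge and no hydrogen. On the far side of N5, C8 is a methylene end with two hydrogens and the formal negative charge. In the other molecule, C4 is the terminal carbon of a triple bond and carries one hydrogen. C9, at the inner end of that triple bond, carries a phenyl ring with a bromine atom para to C9. The step drawn here, read from left to right, is a 1,3-dipolar cycloaddition of a nitrile ylide to an alkyne.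

The nitrile ylide brings a chain of three atoms, C3, N5 and C8, with a carbon atom at each end. The alkyne brings two atoms, C4 and C9. Two bonds form, both between carbon atoms. C3-C4 forms between the end of the ylide that carries one hydrogen and the terminal alkyne carbon. C8-C9 forms between the methylene end and the alkyne carbon that carries the aryl group. The aryl group therefore stands on a ring carbon bonded directly to the former methylene carbon. C4-C9 drops to a double bond. The triple bond that joins C3 to N5 on the left is drawn as a double bond on the right, and the two formal charges are gone, so the product as drawn is neutral.

The product holds one new five-membered ring of four carbon atoms and one nitrogen atom. C3 and C4 each still bear one hydrogen, C8 bears two, C9 bears the aryl group, and N5 bears no hydrogen. In this class two molecules meet at the saddle point; level, geometries and harmonic frequencies: B3LYP-D3(BJ)/def2-SVP; ideal gases, 298.15 K, 1 atm each; barriers count from the separated molecules. A Gibbs free energy of activation adds to the electronic barrier the changes in zero-point energy, thermal enthalpy and, times minus the temperature, entropy. In electronic energy 5.6 kcal/mol, in free energy 17.1 kcal/mol: this reaction's correction comes to +11.5 kcal/mol. By itself the entropy term is +10.9 kcal/mol: two molecules that moved freely are one unit at the saddle point, and that motion is now vibration. Four in five of 31 counted reactions of the class show a correction from +11.3 kcal/mol to +13.9 kcal/mol, median +12.4 kcal/mol; here it lies inside that range. For a further reaction of the class: its electronic barrier plus 12.4 kcal/mol, margin 1.5 kcal/mol: enough in at least four of five counted reactions. This reaction's own sum, 18.0 kcal/mol, misses the computed 17.1 kcal/mol by 0.9 kcal/mol: inside the margin.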